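`C/[N:2]=[C:8](\O)[N:1](N)[C:3](C)=O`

Start with the groups you can read off the drawing. N1 carries an amino group and an acetyl group, bonded through C3, and its third neighbour is C8, which bears a hydroxyl group: `C/[N:2]=[C:8](\O)[N:1](N)[C:3](C)=O>>C[N:2]([C:3](C)=O)/[C:8](O)=[N:1]/N`. A carbon-nitrogen bond forms, a carbon-nitrogen bond breaks, a carbon-nitrogen single bond becomes a double bond and a carbon-nitrogen double bond becomes a single bond: this pattern the step shares with the other members of its class, steps that start from one molecule, all from two public data sets, all recomputed alike. For the class it counts which bonds change and which of them share an atom, nothing else in the molecule; no member has more than 9 non-hydrogen atoms. What else sits at the reacting atoms? N2 carries a methyl group and stands on C8 through a double bond, and C3 bears a methyl group and a doubly bonded oxygen. Which atom does the acetyl group leave, and which does it reach? It leaves N1 and reaches N2, the two nitrogens on C8. Look at the bonds, then: C3-N2 forms and N1-C3 breaks, while N1-C8 rises to a double bond and C8-N2 drops to a single bond. What shape do the reacting atoms take at the saddle point? N1, C3, N2 and C8 form a ring of four atoms there. And what is new in the product? N2 now bears the acetyl group beside its methyl group, and N1 now bears the amino group and a double bond to C8. Electronic energies in the gas phase, barriers from the minimum at the reactant end of the path; both levels on geometries from B3LYP-D3(BJ)/def2-SVP. 37.4 kcal/mol at B3LYP-D3(BJ)/def2-SVP, 35.3 kcal/mol at ωB97M-V/def2-TZVP: this step's barrier moves by -2.1 kcal/mol between the two. The 83 steps of its class computed alike show -0.6 kcal/mol in the median for that change, eight of ten between -2.2 kcal/mol and +4.5 kcal/mol: this step lies inside that span. The class's median move, -0.6 kcal/mol, is smaller than the allowance, so it is the allowance that counts; for a next step of this class computed alike, add the class's median to its barrier at B3LYP-D3(BJ)/def2-SVP and allow 5.1 kcal/mol either way for the barrier at ωB97M-V/def2-TZVP: the sum lay that near in eight of ten or more of the steps counted. If nothing is added, this step's barrier at B3LYP-D3(BJ)/def2-SVP is 2.1 kcal/mol off the one at ωB97M-V/def2-TZVP; with the median added the sum reads 36.8 kcal/mol and misses by 1.5 kcal/mol: within the allowance. This step is one of the 83 steps counted.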